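Which groups sit on the reacting atoms of `C[N:3](C)[C@@:7]1(COc2ccccc2)[N:8]=[N:1]1>>C[N:3](C)[C:7]COc1ccccc1.[N:8]#[N:1]`? The carbon C7 carries a dimethylamino group, attached through its nitrogen N3, and a phenoxymethyl group, attached through its methylene carbon. The phenoxymethyl group is that methylene carbon joined to an oxygen that bears a phenyl ring. The nitrogens N8 and N1 carry no substituent.

As drawn, from left to right, this step is a loss of dinitrogen from a diazirine to a carbene.

What is the molecule on the left? The reactant `CN(C)C1(COc2ccccc2)N=N1` holds a three-membered ring of one carbon and two nitrogens, with a double bond between the two nitrogens.

What stands on the right? There are two molecules. One is the carbene `C[N:3](C)[C:7]COc1ccccc1`, in which C7 is the carbene carbon, with two bonds as drawn where the reactant gives it four. The other is dinitrogen, `[N:8]#[N:1]`, made of N8 and N1 alone.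

Which bonds are gone? C7-N8 breaks and C7-N1 breaks, both in the same step, and the two nitrogens leave the carbon.

Which bonds are new? Between the labelled atoms, no new bond forms as drawn. N8-N1 rises from a double bond to a triple bond.

Do the drawings carry any formal charge? Every atom on both sides is drawn neutral.

The level is B3LYP-D3(BJ)/def2-SVP in the gas phase, for geometries and harmonic frequencies too; the class is one in which one molecule becomes two; a reaction energy here is the product side's energy less the reactant side's, taken between the separate, relaxed molecules of the two sides. This step's reaction energy is -17.0 kcal/mol in electronic energy and -19.8 kcal/mol with zero-point energy: a correction of -2.8 kcal/mol. Every vibration keeps some energy even at absolute zero, its zero-point energy; one molecule ends as two, so some vibrations have turned into free motion, and the product side holds less zero-point energy. Over all 8,144 computed steps in which one molecule becomes two, whatever their class, none larger than 24 non-hydrogen atoms, -3.8 kcal/mol is the median correction, and from -5.0 kcal/mol to -2.4 kcal/mol lie four in five; where no class is known, take 3.8 kcal/mol off the electronic reaction energy and keep a margin of 1.4 kcal/mol. -4.1 kcal/mol is the median correction of 107 counted steps of this one class; four in five of them lie from -4.4 kcal/mol to -3.2 kcal/mol; this step lies over that range. The finer rule puts the reaction energy with zero-point energy of a further step of the class at its electronic reaction energy less 4.1 kcal/mol, margin 0.9 kcal/mol, as far as that range reaches from the median; what the margin covers is the correction's spread, not the error of a reaction energy. On this step, by the count of molecules alone, -17.0 kcal/mol less 3.8 kcal/mol gives -20.8 kcal/mol, 1.0 kcal/mol from the computed -19.8 kcal/mol: inside the count's margin of 1.4 kcal/mol. Worked with the class's median, -17.0 kcal/mol less 4.1 kcal/mol comes to -21.1 kcal/mol, 1.3 kcal/mol from the computed -19.8 kcal/mol, outside the class's margin of 0.9 kcal/mol; of the two the rule by the count of molecules lands nearer.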